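`N[C:8](N)=[CH:6]C[O:2][CH:1]=O`

Student: How much does the barrier of this rearrangement depend on the level at which it is evaluated?

Start with the ring of atoms in which the bonds change: at the saddle point the reacting atoms C1, O2, C6 and C8 form a ring of four atoms. To see where that ring comes from, read the reactant `N[C:8](N)=[CH:6]C[O:2][CH:1]=O`. C8 carries two amino groups and is double-bonded to C6. C6 is joined to a methylene carbon, that carbon to O2, and O2 to the formyl carbon C1. Now read the product `N[C:8](N)([CH:1]=O)[C@H:6]1C[O:2]1`. The formyl group stands on C8, and O2 sits in a three-membered ring with the methylene carbon and C6. The changes can be read off directly. C8-C1 forms. C6-O2 forms. C1-O2 breaks. C8-C6 drops to a single bond. The formyl group thus passes from oxygen to carbon, while the oxygen it leaves closes onto the neighbouring carbon of the former double bond.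

The saddle point and the minima on both sides of it were optimised at B3LYP-D3(BJ)/def2-SVP; every other level enters as a single point on those structures. Two questions are open. How high is the barrier at each of the levels? And how does each of them stand against the level of the geometries?

A convention comes before any energy: what follows is electronic energy at B3LYP-D3(BJ)/def2-SVP in the gas phase wherever nothing else is named, with each barrier counted from the minimum at the reactant end of the path.

At the geometries' own level the calculation finds an 86.9 kcal/mol barrier in electronic energy above the minimum at the reactant end of the path at B3LYP-D3(BJ)/def2-SVP in the gas phase. Taking the remaining levels one by one, the same step has an 88.3 kcal/mol barrier in electronic energy above the minimum at the reactant end of the path at B3LYP/def2-SVP//B3LYP-D3(BJ)/def2-SVP in the gas phase. Next comes a 90.1 kcal/mol barrier in electronic energy above the minimum at the reactant end of the path at M06-2X/def2-TZVP//B3LYP-D3(BJ)/def2-SVP in the gas phase. The fourth evaluation yields an 86.3 kcal/mol barrier in electronic energy above the minimum at the reactant end of the path at ωB97M-V/def2-TZVP//B3LYP-D3(BJ)/def2-SVP in the gas phase.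

The reaction energies deserve a paragraph of their own. The optimisation level gives a reaction energy of 41.7 kcal/mol in electronic energy between the minima at the two ends of the path at B3LYP-D3(BJ)/def2-SVP in the gas phase. The single points give a reaction energy of 42.5 kcal/mol in electronic energy between the minima at the two ends of the path at B3LYP/def2-SVP//B3LYP-D3(BJ)/def2-SVP in the gas phase, then a reaction energy of 34.1 kcal/mol in electronic energy between the minima at the two ends of the path at M06-2X/def2-TZVP//B3LYP-D3(BJ)/def2-SVP in the gas phase, and finally a reaction energy of 34.5 kcal/mol in electronic energy between the minima at the two ends of the path at ωB97M-V/def2-TZVP//B3LYP-D3(BJ)/def2-SVP in the gas phase.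

Now the shifts of the barrier, in the same order of levels. Going from B3LYP-D3(BJ)/def2-SVP to B3LYP/def2-SVP//B3LYP-D3(BJ)/def2-SVP, in electronic energy in the gas phase, raises the barrier, counted from the minimum at the reactant end of the path, by 1.4 kcal/mol. Going from B3LYP-D3(BJ)/def2-SVP to M06-2X/def2-TZVP//B3LYP-D3(BJ)/def2-SVP, in electronic energy in the gas phase, raises the barrier, counted from the minimum at the reactant end of the path, by 3.2 kcal/mol. Going from B3LYP-D3(BJ)/def2-SVP to ωB97M-V/def2-TZVP//B3LYP-D3(BJ)/def2-SVP, in electronic energy in the gas phase, moves the barrier, counted from the minimum at the reactant end of the path, by 0.5 kcal/mol, which counts as about the same.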